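`COC(=O)[N-:8][N+:5](C)=[CH2:2].Br[C:7]#[CH:6]>>COC(=O)[N:8]1[N:5](C)[CH2:2][C:7](Br)=[CH:6]1`

`COC(=O)[N-:8][N+:5](C)=[CH2:2].Cl[C:7]#[CH:6]>>COC(=O)[N:8]1[N:5](C)[CH2:2][C:7](Cl)=[CH:6]1`

Taken from left to right as drawn, the one reaction is a 1,3-dipolar cycloaddition of an azomethine imine to an alkyne and so is the other.

One atom separates the two drawings: the bromo member has bromine on C7 of the alkyne, and the chloro member has chlorine on that carbon. On the left-hand side of each reaction stand two molecules. The one common to both members is a chain of three atoms: C2, a methylene end, is double-bonded to N5, which carries a methyl group and a positive charge, and N5 is joined to N8, which carries a negative charge and a methyl ester group. The other molecule is the alkyne, with its triple bond C7-C6 and a hydrogen on C6. On the right-hand side of each reaction stands one molecule, a neutral five-membered ring running N8, N5, C2, C7, C6 and back to N8. In both members two bonds form: C2-C7 and N8-C6. C2-N5 drops to a single bond, C7-C6 is a double bond on the right-hand side, and the formal charges on N5 and N8 are gone. The bromine or chlorine stands directly on C7, an atom whose bonds change, on both sides: on an alkyne carbon on the left-hand side and on a ring carbon of the double bond on the right-hand side.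

Reaction energies are ranked with their signs, the more negative being the lower, and not ranked at 1.0 kcal/mol or less apart; the four numbers rest on the structures optimised at B3LYP-D3(BJ)/def2-SVP, on which the harmonic frequencies are computed at the same level; right-hand side less left-hand side, taken between the separate, relaxed molecules of the two sides: that is either member's reaction energy; the level B3LYP-D3(BJ)/def2-SVP and the gas phase are common to the four reaction energies; in the free energies the temperature is 298.15 K and each molecule is an ideal gas at 1 atm; a product that is one molecule has less free motion than the two reactants had, and only the free energy counts that loss of entropy.

Taken in electronic energy, the reaction energy is -73.4 kcal/mol in the bromo member's case and -69.3 kcal/mol in the chloro member's; the difference comes to 4.1 kcal/mol, and the lower value belongs to the bromo member.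

The bromo member has a reaction energy of -57.4 kcal/mol in free energy, the chloro member one of -53.9 kcal/mol: the bromo member is lower in reaction energy by 3.5 kcal/mol.

The difference, the chloro member's reaction energy less the bromo member's, is what a formal exchange would cost or give: the chloro member's reaction forwards together with the bromo member's backwards.

On going from electronic energy to free energy the reaction energy of the bromo member shifts by +16.0 kcal/mol, the one of the chloro member by +15.4 kcal/mol; the difference between the two changes by 0.6 kcal/mol, from +4.1 kcal/mol to +3.5 kcal/mol.

For this class the count runs over 79 pairs, which draw on 92 reactions: by size, reaction energies shift by 17.6 kcal/mol in the median and differences change by 0.7 kcal/mol; eight in ten differences change by no more than 1.1 kcal/mol; of 55 pairs with a lower member in electronic energy, that member is still the lower in free energy in 54, the other one in none, and the call is too close in 1; that count includes this pair.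

Given a further pair from this class, the difference in electronic energy serves as the estimate in free energy, to within 1.1 kcal/mol eight times out of ten; the ranking is kept in 54 of 55 ranked pairs; for a single reaction energy the median shift is 17.6 kcal/mol, two times the difference's 0.7 kcal/mol or more; the 1.1 kcal/mol reflects how the differences scatter, not how accurate the harmonic treatment is.

Held against that rule, this pair's difference changes by 0.6 kcal/mol, within the rule's 1.1 kcal/mol; and the bromo member keeps the lower reaction energy from electronic energy to free energy.

How often such an estimate holds was counted on some computed cases of the class; for further cases it may hold less often.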